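The job in `C/[N+:8]([CH2-:3])=[CH:2]/C#N.Br[C:9]#[CH:6]>>C[N:8]1[CH2:3][CH:6]=[C:9](Br)[C@@H:2]1C#N` is to make two new carbon-carbon bonds, C2-C9 and C3-C6, and to take C9-C6 from a triple bond to a double bond. Every atom on the left-hand side ends up in the product, with nothing thrown away. That is the kind of step a synthetic chemist likes to see.

One starting molecule is the azomethine ylide `[CH2-:3]/[N+:8](C)=[CH:2]\C#N`. N8 carries a methyl group and a formal plus charge. C3 is a methylene end with a formal minus charge, and C2 carries one hydrogen and the cyano group and is drawn with a double bond to N8. The other starting molecule is bromoacetylene, `[CH:6]#[C:9]Br`: C9 carries the bromine, C6 carries the hydrogen, and a triple bond joins the two. So the ylide offers two carbon ends, C2 and C3, and the alkyne offers two, C6 and C9.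

Which end meets which? The product `C[N:8]1[CH2:3][CH:6]=[C:9](Br)[C@@H:2]1C#N` settles that as drawn: C2 is bonded to C9 and C3 to C6, so the cyano group and the bromine sit on neighbouring ring carbons. Count round the product ring and you get five atoms: N8, C3, C6, C9 and C2. It is a pyrroline, with its one double bond between C6 and C9. N8 is now neutral, holding its methyl group and single bonds to C2 and C3, and C2 is drawn as a stereocentre.

How high is the barrier to closing this ring? Energies are electronic, at B3LYP-D3(BJ)/def2-SVP; the barrier is counted from the complex of the two partners; each number in a solvent rests on single points at the gas-phase geometries and is set against the gas phase; 0.5 kcal/mol or less counts as about the same. For this step the calculation finds a barrier of 5.4 kcal/mol in the gas phase. With the conductor-like model, acetonitrile raises the barrier by 0.9 kcal/mol; toluene raises it by 0.5 kcal/mol: the second counts as about the same as in the gas phase. With SMD, acetonitrile raises the barrier by 0.4 kcal/mol; toluene raises it by 0.1 kcal/mol: both count as about the same as in the gas phase. The bromine on C9 and the cyano group on C2 stay in place through this step. For each solvent the two continuum models, the conductor-like one and SMD, give barriers within 0.5 kcal/mol of each other. Charges are IAO charges. The labelled atoms are N8, C2 and C3 of the ylide and C6 and C9 of the alkyne, and at them C2-C9 and C3-C6 form and C9-C6 drops to a double bond. The labelled atoms bear 0.12 e less charge, whatever its sign, at the transition state than at the reactant end of the path. In every 100 steps computed alike whose labelled atoms bear over 0.10 e less charge, signs aside, at the transition state, acetonitrile in the conductor-like model lowers the barrier in 31, raises it in 31 and leaves it about the same in 38: this step belongs to the 31 with the higher barrier; in SMD acetonitrile leaves this step's barrier about the same.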